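The forecaster could see the drawn structures, the list of bonds that change and the setting of the calculation; it could see no length, no bond order and no energy. The reactant is `CN(C)[C:1](=[CH2:3])[NH:8][CH:9](O)[CH3:6]`. In it C1 carries a dimethylamino group, a double bond to the methylene carbon C3 and a single bond to N8; N8 is bonded to C9, which bears a hydroxyl group and the methyl carbon C6 with its hydrogen H6. The products are `O[CH:9]=[CH2:6]` and `[H]/[N:8]=[C:1](\N(C)C)[CH3:3]`. Set side by side, the drawings show what must change. C3-H6 forms. C6-H6 breaks, and C9-N8 breaks as well. C9-C6 rises to a double bond, N8-C1 rises to a double bond, and C1-C3 drops to a single bond. The reacting atoms C3, C1, N8, C9, C6 and H6 make up a ring of six atoms at the transition state.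

The forecaster reasoned that both nitrogen atoms on C1 donate into the double bond to C3, so that C3 should be a good acceptor for a hydrogen with some protonic character. It thought that the amidine unit of the product is well stabilised, which should ease the reorganisation around C1 and N8. The hydroxyl group on C9 was expected to support the new double bond of the enol and to help push C9-N8 apart. The forecaster concluded that these features should put the barrier below that of a plain hydrocarbon case. It also argued that the loss of a bond to nitrogen and of a bond from carbon to hydrogen should keep the cost from being small. For the hydrogen, the forecaster pictured a position between its two carbon atoms and somewhat closer to C6. It reasoned that C3 would reach for H6 through an extended contact. The heavy-atom changes were expected to be comparably advanced, and the forecaster judged that the transition state should be central.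

The RGD1 data set reports no path followed from this saddle point at a DFT level; it assigned the saddle point to this reaction with a trained classifier. The saddle point and the energies are the set's: electronic energies at B3LYP-D3/TZVP in the gas phase, each side as the set optimised it, each molecule on its own. Ours, at B3LYP-D3(BJ)/def2-SVP on the set's geometries, are the bond orders (Wiberg, IAO basis) and the IAO charges.

The geometry of the six-atom ring comes before the energies. For the new bond to hydrogen, the optimised saddle point has C3-H6 measuring 1.46 Å at the transition state; the forecast of 1.42 Å for C3-H6 was 0.04 Å too short, which counts as a hit. The bond from the methyl carbon appears with C6-H6 measuring 1.35 Å, and here the forecast of 1.32 Å for C6-H6 was 0.03 Å too short, which counts as a hit. The third bond of the set, between carbon and nitrogen, is found with C9-N8 measuring 2.08 Å and a C9-N8 bond order of 0.40.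

How far has each bond come in bond order? For the two bonds to hydrogen, C3-H6 has made 43% of its change in bond order, and C6-H6 has made 47% of its change in bond order. C9-N8 has made 60% of its change in bond order. The three forming and breaking bonds have made 50% of their change in bond order on average. On the position of the saddle point between the two sides, the blind forecast that the transition state would be central holds: this is a central transition state.

The energies remain. The fragmentation has a 12.0 kcal/mol reaction energy. For the way back the data set yields a reverse barrier of 38.8 kcal/mol above the separate products. In the forward direction the calculation gives a barrier of 50.8 kcal/mol above the reactant; the blind forecast of 34.0 kcal/mol for the barrier was 16.8 kcal/mol too low.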